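The forecaster's first thought went to two groups: the chlorine on the end of one molecule and the ketone on the other. The step as drawn is `Cl/[CH:4]=[CH:8]/[CH:6]=[CH2:5].CC(C)C(=O)[CH:2]=[CH2:7]>>CC(C)C(=O)[C@H:2]1[C@@H:4](Cl)[CH:8]=[CH:6][CH2:5][CH2:7]1`. The step drawn here, read from left to right, is a Diels-Alder reaction. Partner A is `[CH2:5]=[CH:6]/[CH:8]=[CH:4]/Cl`, which bears C4, C5, C6 and C8, and partner B is `[CH2:7]=[CH:2]C(=O)C(C)C`, which bears C2 and C7. C5-C7 forms between the two unsubstituted ends, and C4-C2 forms between the carbon bearing chlorine and the carbon bearing the ketone. The product has a new ring of six carbons. In that ring C6-C8 rises to a double bond. C5-C6 drops to a single bond, C8-C4 drops to a single bond, and C7-C2 drops to a single bond.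

The forecaster reasoned that the chlorine lone pair would raise the orbital coefficient at C5, the far end of partner A. It reasoned that the carbonyl would drain electron density most strongly from the remote methylene carbon C7. The forecaster concluded that these two atoms should have the best orbital match and should bond first. The forecaster expected C5-C7 to be the advanced bond at the transition state. C4-C2 was expected to trail and stay long, since it joins two substituted carbons. On the height of the climb, the forecaster reasoned that the chlorine would mildly weaken partner A as a donor. It reasoned that the ketone would activate partner B. The forecaster judged the barrier from these two effects. The forecaster expected an early transition state because bond formation would be partial and the ring would be unlike its final geometry.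

The calculation locates a saddle point with a single imaginary frequency of 455i cm-1, and the path runs in one stage. This transition state is endo, with the ketone's carbonyl group s-cis to the C7-C2 double bond and the reacting atoms in a ring of six.

Now the forming bonds. The optimised structure has C5-C7 measuring 2.03 Å at the transition state. The forecast of 2.12 Å for C5-C7 came out 0.09 Å too long, which counts as a hit. The partner contact on the substituted side shows C4-C2 measuring 2.59 Å. The forecast of 2.55 Å for C4-C2 came out 0.04 Å too short, which counts as a hit. The path ends with C5-C7 measuring 1.53 Å at the product end of the path and C4-C2 measuring 1.54 Å.

Bond orders are Wiberg bond orders in the IAO basis and charges are IAO charges, at B3LYP-D3(BJ)/def2-SVP. How far have the bonds come? The saddle point carries a C5-C7 bond order of 0.49 at the transition state and a C4-C2 bond order of 0.21. Inside partner A it has a C6-C8 bond order of 1.35, a C5-C6 bond order of 1.43 and a C8-C4 bond order of 1.54. Partner B shows a C7-C2 bond order of 1.44. C5-C7 stands at 48% of its change in bond order, and C4-C2 stands at 21% of its change in bond order. On average the two forming bonds stand at 34% of their change in bond order. As for where the saddle point lies along the path, the blind forecast that the transition state would be early holds: the saddle point is early.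

Energy comes next. Here the level is B3LYP-D3(BJ)/def2-TZVP//B3LYP-D3(BJ)/def2-SVP in the gas phase, energies are told in electronic energy and a barrier is measured from the separated molecules, save where something else is named. Over the whole step, from the two molecules to the ring, the calculation has a reaction energy that comes to -39.0 kcal/mol between the separate, relaxed molecules of the two sides, in electronic energy at B3LYP-D3(BJ)/def2-TZVP//B3LYP-D3(BJ)/def2-SVP in the gas phase. What does the climb cost, part by part? The 17.7 kcal/mol of electronic energy to distort partner A, the 10.6 kcal/mol of electronic energy to distort partner B and the electronic interaction energy of -21.9 kcal/mol between them add up to the barrier of 6.4 kcal/mol in electronic energy above the separated molecules at B3LYP-D3(BJ)/def2-SVP in the gas phase. The final figure for the climb is an 11.1 kcal/mol barrier above the separated molecules, in electronic energy at B3LYP-D3(BJ)/def2-TZVP//B3LYP-D3(BJ)/def2-SVP in the gas phase. The blind forecast of 16.0 kcal/mol for the barrier in electronic energy above the separated molecules at B3LYP-D3(BJ)/def2-TZVP//B3LYP-D3(BJ)/def2-SVP in the gas phase came out 4.9 kcal/mol too high. On the same geometries the more reliable ωB97M-V/def2-TZVP gives this step a barrier of 14.5 kcal/mol and a reaction energy of -47.3 kcal/mol.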